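Each of the two reactants, `C[C@@:4]1(C(F)F)[CH:5]=[CH:7][O:2]1` and `C[C@:4]1([N+](=O)[O-])[CH:5]=[CH:7][O:2]1`, is a four-membered ring of three carbons and one oxygen. C4 carries a methyl group and the group that varies: difluoromethyl in one member, nitro in the other. Its ring neighbours are O2 and C5, and C5 is doubly bonded to C7, which closes the ring through O2. Each ring opens to a conjugated aldehyde: O2-C4 breaks, C5-C4 rises to a double bond, O2-C7 rises to a double bond and C7-C5 drops to a single bond. The varied group stands directly on an atom that loses a bond.

The forecaster reasoned that O2 would draw the electron pair of the breaking bond toward itself at the transition state. C4 would then take on partial positive character. A group that pulls electron density away from C4 should make that transition state harder to reach. The forecaster judged the nitro group to pull more strongly than the difluoromethyl group. It also reasoned that the lone pairs of O2 would delocalize into the carbon-nitrogen antibonding orbital of the closed ring and tighten the bond to be broken. The forecaster expected the difluoromethyl member to open with the lower barrier and put a figure on the gap.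

Unless something else is named, an energy here is an electronic energy at ωB97M-V/def2-TZVP on geometries from B3LYP-D3(BJ)/def2-SVP in the gas phase, and a barrier is counted from the reactant at its lowest located minimum. First the order of the two members: the blind forecast that the difluoromethyl member would have the lower barrier holds: the barrier in electronic energy above the reactant at its lowest located minimum at ωB97M-V/def2-TZVP//B3LYP-D3(BJ)/def2-SVP in the gas phase for the difluoromethyl member, 27.7 kcal/mol, is lower than that for the nitro member, 29.8 kcal/mol. The blind forecast of 4.0 kcal/mol for the gap by which the difluoromethyl member would lie below the other, both barriers taken in electronic energy above the reactant at its lowest located minimum at ωB97M-V/def2-TZVP//B3LYP-D3(BJ)/def2-SVP in the gas phase, came out 1.9 kcal/mol too large, which counts as a hit. The barrier in electronic energy above the reactant at its lowest located minimum at ωB97M-V/def2-TZVP//B3LYP-D3(BJ)/def2-SVP in the gas phase of the nitro member lies 2.1 kcal/mol above that of the difluoromethyl member.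

Next come the transition states. Bond orders are Wiberg bond orders in the IAO basis, at B3LYP-D3(BJ)/def2-SVP. The transition state is central in both members. The bond to ask about in each is O2-C4, on the carbon that bears the varied group. O2-C4 at the transition state of the difluoromethyl member, 2.02 Å, is longer than that bond at the transition state of the nitro member, 1.98 Å.

The step ends at the two open-chain aldehydes. The reaction energy in electronic energy between the separate, relaxed molecules of the two sides at ωB97M-V/def2-TZVP//B3LYP-D3(BJ)/def2-SVP in the gas phase for the difluoromethyl member, -19.4 kcal/mol, and that for the nitro member, -20.2 kcal/mol, are about the same.

One comparison remains, at the level of the geometries. The barrier in electronic energy above the reactant at its lowest located minimum at B3LYP-D3(BJ)/def2-SVP in the gas phase for the difluoromethyl member, 24.8 kcal/mol, is lower than that for the nitro member, 26.0 kcal/mol.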